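Let us put the two structures on the board, `C/[CH:6]=[CH:8]/[CH2:4][O:9]/[CH:1]=[CH:2]\C1CC1` on the left and `C[C@H:6]([CH:8]=[CH2:4])[C@@H:2](C1CC1)[CH:1]=[O:9]` on the right, and begin where the forecaster began. The forecaster pictured a cyclic array of the six reacting atoms, in which the two double bonds would each move along by one position. The forecaster reasoned that two pi bonds would have to be partly given up ahead of the payback from the carbonyl group, and it thought that this should set the height of the climb. The forecaster argued that the methyl group on C6 and the cyclopropyl group on C2 would stabilise radical or cationic character at the two ends to be joined. It reasoned that the new link between those ends should therefore be long at the saddle point, and that the link from oxygen to the allyl carbon should already be stretched. The forecaster thought that the energy released on making the carbonyl group would keep the transition state from being late, while it judged that the stretching of both links would keep it from being early. Its guess for the position was therefore central.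

Now we read the drawing ourselves. C2-C6 forms and O9-C4 breaks. C1-O9 rises to a double bond, and so does C4-C8. C2-C1 drops to a single bond, and C8-C6 likewise. The reacting atoms close a ring of six at the transition state, and the shape is a chair.

We start with geometry. For the carbon-carbon link, the optimised saddle point has C2-C6 at 2.45 Å at the transition state, on the way to C2-C6 at 1.56 Å at the product end of the path. On that distance, the blind forecast of 2.32 Å for C2-C6 at the transition state came out 0.13 Å too short, which counts as a hit. The ether link starts with O9-C4 at 1.42 Å at the reactant end of the path, and at the top we find O9-C4 at 2.02 Å at the transition state. The forecast of 1.96 Å for O9-C4 came out 0.06 Å too short, which counts as a hit.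

How far along is each of these two bonds? A convention is needed for that: the charges are IAO charges and the bond orders are of Wiberg's kind, in the IAO basis, at B3LYP-D3(BJ)/def2-SVP. In those terms, C2-C6 has covered 29% of the way to its product bond order at the transition state, whereas O9-C4 has covered 62% of the way to its product bond order. The four bonds that only shift their order sit close to one another; we see a bond order of 1.43 for C1-O9 and a bond order of 1.45 for C2-C1 in the oxygen-bearing part. Over the pair that is made and unmade, the two forming and breaking bonds have made 45% of their change in bond order on average. As to where that places the saddle point, the blind forecast that the transition state would be central holds: the saddle point is central.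

Last comes the energy, and here we fix our terms: the level is PBE0-D3(BJ)/def2-SVP//B3LYP-D3(BJ)/def2-SVP in the gas phase and the energies are given in electronic energy, unless something else is named; a barrier is counted from the reactant at its lowest located minimum. Across to the aldehyde the calculation finds a reaction energy of -14.0 kcal/mol in electronic energy between the separate, relaxed molecules of the two sides at PBE0-D3(BJ)/def2-SVP//B3LYP-D3(BJ)/def2-SVP in the gas phase. How high is the climb? We write on the board a barrier in electronic energy above the reactant at its lowest located minimum at PBE0-D3(BJ)/def2-SVP//B3LYP-D3(BJ)/def2-SVP in the gas phase that comes to 29.5 kcal/mol. Against this number, the blind forecast of 26.0 kcal/mol for the barrier in electronic energy above the reactant at its lowest located minimum at PBE0-D3(BJ)/def2-SVP//B3LYP-D3(BJ)/def2-SVP in the gas phase came out 3.5 kcal/mol too low.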